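Which bonds have to be made and broken in `C[C:9](C)=[O+:6][CH2:2][C@H:3](C(F)(F)F)[CH:8]=[CH2:4]>>C[C:9](C)([CH2:4]/[CH:8]=[CH:3]/C(F)(F)F)[O+:6]=[CH2:2]`? C9-C4 has to form and C2-C3 has to break. Compare the two sides and you can see what else changes as drawn. C9-O6 drops to a single bond and C8-C4 drops to a single bond, while O6-C2 rises to a double bond and C3-C8 rises to a double bond. The trifluoromethyl group stays on C3, the two methyl groups stay on C9, and O6 carries the positive charge on both sides. As drawn, from left to right, this step is a gas-phase 2-oxonia-Cope rearrangement of an isolated homoallyl oxocarbenium ion.

Where was the geometry found? The saddle point and the minima on both sides were optimised at B3LYP-D3(BJ)/def2-SVP in gas phase. At that saddle point the reacting atoms form a ring of six atoms, in the shape of a boat. Every other level you meet today is a single point on those structures. That leaves two open questions for you. How high is the barrier at each level? And how far does it shift from the geometry's own level?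

A word on the energies: what follows is electronic energy at B3LYP-D3(BJ)/def2-SVP in the gas phase wherever nothing else is named, with each barrier counted from the reactant at its lowest located minimum. So what does the geometry's own level give? The calculation has a 28.1 kcal/mol barrier in electronic energy above the reactant at its lowest located minimum at B3LYP-D3(BJ)/def2-SVP in the gas phase. And between the two sides? There you have a reaction energy of 21.3 kcal/mol in electronic energy between the separate, relaxed molecules of the two sides at B3LYP-D3(BJ)/def2-SVP in the gas phase.

Now keep the structures and change the level. Take B3LYP/6-31G(d): what comes out for the step? The answer is a 28.1 kcal/mol barrier in electronic energy above the reactant at its lowest located minimum at B3LYP/6-31G(d)//B3LYP-D3(BJ)/def2-SVP in the gas phase. Between the two sides you find a reaction energy of 22.5 kcal/mol in electronic energy between the separate, relaxed molecules of the two sides at B3LYP/6-31G(d)//B3LYP-D3(BJ)/def2-SVP in the gas phase. What is the shift? In electronic energy in the gas phase, the change from B3LYP-D3(BJ)/def2-SVP to B3LYP/6-31G(d)//B3LYP-D3(BJ)/def2-SVP moves the barrier, counted from the reactant at its lowest located minimum, by 0.0 kcal/mol, which counts as about the same.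

Turn to M06-2X/def2-TZVP. Here the step needs a 27.8 kcal/mol barrier in electronic energy above the reactant at its lowest located minimum at M06-2X/def2-TZVP//B3LYP-D3(BJ)/def2-SVP in the gas phase. For the two sides, write down a reaction energy of 20.5 kcal/mol in electronic energy between the separate, relaxed molecules of the two sides at M06-2X/def2-TZVP//B3LYP-D3(BJ)/def2-SVP in the gas phase. And the shift? In electronic energy in the gas phase, the change from B3LYP-D3(BJ)/def2-SVP to M06-2X/def2-TZVP//B3LYP-D3(BJ)/def2-SVP moves the barrier, counted from the reactant at its lowest located minimum, by 0.3 kcal/mol, which counts as about the same.

One name remains on your list, ωB97X-D/6-311+G(d,p). What does it give you? The step comes out with a 27.8 kcal/mol barrier in electronic energy above the reactant at its lowest located minimum at ωB97X-D/6-311+G(d,p)//B3LYP-D3(BJ)/def2-SVP in the gas phase. The two sides stand apart by a reaction energy of 20.4 kcal/mol in electronic energy between the separate, relaxed molecules of the two sides at ωB97X-D/6-311+G(d,p)//B3LYP-D3(BJ)/def2-SVP in the gas phase. Finally, the shift for this level: in electronic energy in the gas phase, the change from B3LYP-D3(BJ)/def2-SVP to ωB97X-D/6-311+G(d,p)//B3LYP-D3(BJ)/def2-SVP moves the barrier, counted from the reactant at its lowest located minimum, by 0.3 kcal/mol, which counts as about the same.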